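Take the step as drawn: `COC(=O)[c:6]1c(=O)o[cH:1][cH:2][cH:9]1.C/[CH:5]=[CH:4]/C(F)(F)F>>COC(=O)[C@@:6]12C(=O)O[C@@H:1]([CH:2]=[CH:9]1)[C@H:4](C(F)(F)F)[C@H:5]2C`. Two bonds have to be made, C6-C5 and C1-C4, and no bond breaks outright. C5-C4 drops to a single bond, C6-C9 drops to a single bond, C2-C1 drops to a single bond, and C9-C2 rises to a double bond. The ester group stands on C6, the ring oxygen on C1, the methyl group on C5 and the trifluoromethyl group on C4.

The step drawn here, read from left to right, is a Diels-Alder reaction of a 2-pyrone with an alkene.

A sceptic asks what is meant by the barrier of this step before accepting any number for it. How high is the climb to the saddle point? Which kind of energy is being quoted, and how far does the number move with that choice? Does it move with the method, on the same geometries? And where does the step lead?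

Any figure needs its terms fixed: the level is ωB97M-V/def2-TZVP//B3LYP-D3(BJ)/def2-SVP in the gas phase and the energies are given in electronic energy, unless something else is named; a barrier is counted from the separated molecules. The calculation finds a 20.2 kcal/mol barrier in electronic energy above the separated molecules at ωB97M-V/def2-TZVP//B3LYP-D3(BJ)/def2-SVP in the gas phase.

That figure counts the nuclei as standing still. The next thing to know is what zero-point energy does to it. The same saddle point carries a 21.5 kcal/mol barrier in electronic energy with zero-point energy above the separated molecules at ωB97M-V/def2-TZVP//B3LYP-D3(BJ)/def2-SVP in the gas phase. Going from electronic energy to electronic energy with zero-point energy at B3LYP-D3(BJ)/def2-SVP in the gas phase raises the barrier, counted from the separated molecules, by 1.3 kcal/mol.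

Does enthalpy tell a different tale? Here the step shows a 20.8 kcal/mol barrier in enthalpy above the separated molecules at ωB97M-V/def2-TZVP//B3LYP-D3(BJ)/def2-SVP in the gas phase. Going from electronic energy to enthalpy at B3LYP-D3(BJ)/def2-SVP in the gas phase moves the barrier, counted from the separated molecules, by 0.6 kcal/mol, which counts as about the same.

What does free energy make of the same saddle point? The calculation reports a 36.1 kcal/mol barrier in free energy (harmonic, 1 atm) above the separated molecules at ωB97M-V/def2-TZVP//B3LYP-D3(BJ)/def2-SVP in the gas phase. Going from electronic energy to free energy (harmonic, 1 atm) at B3LYP-D3(BJ)/def2-SVP in the gas phase raises the barrier, counted from the separated molecules, by 15.9 kcal/mol.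

Two choices remain open: how the soft vibrations are treated, and which standard state applies. The treatment of low modes after Grimme places each vibration's entropy between that of a harmonic oscillator and that of a free rotor, closer to the rotor the softer the vibration, and keeps zero-point energy and enthalpy harmonic. With that treatment the step stands at a 36.6 kcal/mol barrier in free energy (low modes after Grimme, 1 atm) above the separated molecules at ωB97M-V/def2-TZVP//B3LYP-D3(BJ)/def2-SVP in the gas phase.

What does the standard state do? Changing it gives a 34.2 kcal/mol barrier in free energy (harmonic, 1 M) above the separated molecules at ωB97M-V/def2-TZVP//B3LYP-D3(BJ)/def2-SVP in the gas phase. Applied to the low-mode figure, the same change gives a 34.7 kcal/mol barrier in free energy (low modes after Grimme, 1 M) above the separated molecules at ωB97M-V/def2-TZVP//B3LYP-D3(BJ)/def2-SVP in the gas phase.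

One question is left: are these figures tied to the method? The geometries stay as they are, and only the method for the energy changes. The barrier in electronic energy above the separated molecules in the gas phase, always with the saddle point and the minima on both sides as optimised at B3LYP-D3(BJ)/def2-SVP, comes to 15.1 kcal/mol at B3LYP-D3(BJ)/def2-SVP, 17.4 kcal/mol at M06-2X/6-311+G(d,p), 21.3 kcal/mol at ωB97X-D/6-311+G(d,p), 18.1 kcal/mol at ωB97X-D/def2-SVP and 20.2 kcal/mol at ωB97M-V/def2-TZVP. Each departure from the geometry's own level can be taken in turn. To begin with, going from B3LYP-D3(BJ)/def2-SVP to M06-2X/6-311+G(d,p)//B3LYP-D3(BJ)/def2-SVP, in electronic energy in the gas phase, raises the barrier, counted from the separated molecules, by 2.3 kcal/mol. Next, going from B3LYP-D3(BJ)/def2-SVP to ωB97X-D/def2-SVP//B3LYP-D3(BJ)/def2-SVP, in electronic energy in the gas phase, raises the barrier, counted from the separated molecules, by 3.0 kcal/mol. And then, going from B3LYP-D3(BJ)/def2-SVP to ωB97X-D/6-311+G(d,p)//B3LYP-D3(BJ)/def2-SVP, in electronic energy in the gas phase, raises the barrier, counted from the separated molecules, by 6.2 kcal/mol.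

Where does the step lead, once past the saddle point?

The step has a -25.4 kcal/mol reaction energy in electronic energy between the minima at the two ends of the path at ωB97M-V/def2-TZVP//B3LYP-D3(BJ)/def2-SVP in the gas phase. The path also has a -17.5 kcal/mol reaction energy in electronic energy between the minima at the two ends of the path at B3LYP-D3(BJ)/def2-SVP in the gas phase.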